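Two carbon-carbon bonds have to be made here, and you can read them off `O=[C:2]=[C:6](F)F.CC[C:4]#[C:7][Si](C)(C)C>>CC[C:4]1=[C:7]([Si](C)(C)C)[C:6](F)(F)[C:2]1=O`: C6-C7 and C2-C4. Take the partners one at a time. In `O=[C:2]=[C:6](F)F`, C2 carries the oxygen, C6 carries both fluorines, and a double bond joins these two carbons. In `CC[C:4]#[C:7][Si](C)(C)C`, C4 carries the ethyl group, C7 carries the trimethylsilyl group, and a triple bond joins them. What becomes of those old bonds? C6-C2 drops to a single bond, and C4-C7 is drawn double in the new ring.

Is that the only pairing open to you? Swap the two ends of the triple bond and the bonds to make are C6-C4 and C2-C7. So here is the fork. On the lighter-group carbon to carbonyl carbon path, C4, with its ethyl group, bonds to C2, and C7 bonds to C6, giving `CC[C:4]1=[C:7]([Si](C)(C)C)[C:6](F)(F)[C:2]1=O`. On the heavier-group carbon to carbonyl carbon path, C7, with its silicon group, bonds to C2, and C4 bonds to C6, giving `CC[C:4]1=[C:7]([Si](C)(C)C)[C:2](=O)[C:6]1(F)F`. Either product is a four-membered ring. Walk round the two rings and you meet the same four carbons in a different sequence: C4, C7, C6, C2 in one, and C4, C7, C2, C6 in the other.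

What do you want to find out? How far has each new bond come at its transition state? How high is each barrier? Can you tell the two paths apart at all? You need one convention for the answers: by bond order is meant the Wiberg bond order in the IAO basis, by charge the IAO charge, at B3LYP-D3(BJ)/def2-SVP.

Begin with the pairing that sends the ethyl-bearing carbon to C2. The optimised structure has C6-C7 at 2.72 Å and C2-C4 at 1.96 Å at the transition state of the lighter-group carbon to carbonyl carbon path. Which of the two new bonds has come further? At the transition state of the lighter-group carbon to carbonyl carbon path, C6-C7 is less advanced than C2-C4.

Now swap the ends and ask again. Here the optimised structure has C6-C4 at 2.75 Å and C2-C7 at 1.89 Å at the transition state of the heavier-group carbon to carbonyl carbon path. And which bond has come further this time? At the transition state of the heavier-group carbon to carbonyl carbon path, C6-C4 is less advanced than C2-C7.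

How close do these structures stand to the starting molecules? The transition state is early in both paths.

Next, look at the charges on the two carbons of the triple bond. On the ethyl-to-carbonyl pairing you find C4 with a charge of 0.04 e at the transition state of the lighter-group carbon to carbonyl carbon path, beside C7 with a charge of -0.26 e. On the silicon-to-carbonyl pairing you find C4 with a charge of 0.09 e at the transition state of the heavier-group carbon to carbonyl carbon path, beside C7 with a charge of -0.30 e. And what about the two carbons of the fluorinated partner? The two paths are about the same in the charge on C6 and the charge on C2, all at the transition state.

Now you are ready for the energies. The setting, unless another is named: electronic energy, ωB97M-V/def2-TZVP//B3LYP-D3(BJ)/def2-SVP, the gas phase, with a barrier measured from the separated molecules. Both paths start from the same two molecules, and you can set their barriers side by side. The barrier in electronic energy above the separated molecules at ωB97M-V/def2-TZVP//B3LYP-D3(BJ)/def2-SVP in the gas phase on the lighter-group carbon to carbonyl carbon path, 1.4 kcal/mol, and that on the heavier-group carbon to carbonyl carbon path, 2.0 kcal/mol, are about the same. How wide is the gap between them? The barrier in electronic energy above the separated molecules at ωB97M-V/def2-TZVP//B3LYP-D3(BJ)/def2-SVP in the gas phase of the heavier-group carbon to carbonyl carbon path and that of the lighter-group carbon to carbonyl carbon path lie 0.6 kcal/mol apart, which counts as about the same. Can you name a winner from that? The lighter-group carbon to carbonyl carbon path and the heavier-group carbon to carbonyl carbon path lie too close to name a winner.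

What about the far end of each path, the two rings themselves? The reaction energy in electronic energy between the separate, relaxed molecules of the two sides at ωB97M-V/def2-TZVP//B3LYP-D3(BJ)/def2-SVP in the gas phase on the lighter-group carbon to carbonyl carbon path, -67.7 kcal/mol, and that on the heavier-group carbon to carbonyl carbon path, -67.8 kcal/mol, are about the same.

One last look: ask the barrier question again at the level used for the geometries, and set the answer beside the barriers you have just seen. The barrier in electronic energy above the separated molecules at B3LYP-D3(BJ)/def2-SVP in the gas phase on the lighter-group carbon to carbonyl carbon path, -2.9 kcal/mol, and that on the heavier-group carbon to carbonyl carbon path, -2.9 kcal/mol, are about the same.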